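On the left, `CC[C:9]#[N+:7][O-:5]` carries an ethyl group on C9, and C9 is triple-bonded to N7, which holds the positive charge, while O5 beside it holds the negative one. The other molecule, `C/[CH:6]=[CH:2]/C(F)(F)F`, has a methyl group on C6 and a trifluoromethyl group on C2, and those two carbons share the double bond. Written as one step, the change is `CC[C:9]#[N+:7][O-:5].C/[CH:6]=[CH:2]/C(F)(F)F>>CC[C:9]1=[N:7][O:5][C@H:2](C(F)(F)F)[C@H:6]1C`. Two bonds form, C9-C6 and O5-C2, and a five-membered ring closes through C9, N7, O5, C2 and C6. The C6-C2 bond drops to a single bond, and C9 and N7 end up joined by a double bond. In the drawn product the trifluoromethyl group sits on the ring carbon bonded to O5, and the methyl group on the ring carbon bonded to C9.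

The step drawn here, read from left to right, is a 1,3-dipolar cycloaddition of a nitrile oxide to an alkene.

At the saddle point the reacting atoms form a ring of five atoms. That saddle point and the minima on both sides were optimised at B3LYP-D3(BJ)/def2-SVP, and each other level here is a single point on those structures. How high is the barrier, how much energy does the reaction give off, and how far do those numbers differ from level to level?

The setting, unless another is named: electronic energy, B3LYP-D3(BJ)/def2-SVP, the gas phase, with a barrier measured from the separated molecules. For this pair of molecules the calculation gives a barrier that comes to 10.1 kcal/mol in electronic energy above the separated molecules at B3LYP-D3(BJ)/def2-SVP in the gas phase. The whole change from left to right carries a reaction energy that comes to -41.7 kcal/mol in electronic energy between the separate, relaxed molecules of the two sides at B3LYP-D3(BJ)/def2-SVP in the gas phase.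

First take the same basis set with the dispersion term removed. Those structures then yield a barrier that comes to 17.8 kcal/mol in electronic energy above the separated molecules at B3LYP/def2-SVP//B3LYP-D3(BJ)/def2-SVP in the gas phase. The two sides of the reaction stand apart by a reaction energy that comes to -34.2 kcal/mol in electronic energy between the separate, relaxed molecules of the two sides at B3LYP/def2-SVP//B3LYP-D3(BJ)/def2-SVP in the gas phase. Put as a single step between the two versions, at B3LYP-D3(BJ)/def2-SVP, in electronic energy, the D3(BJ) dispersion term lowers the barrier, counted from the separated molecules, by 7.7 kcal/mol.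

What happens if the dispersion term stays on and only the basis set is swapped? One swap brings a barrier that comes to 8.9 kcal/mol in electronic energy above the separated molecules at B3LYP-D3(BJ)/6-31G(d)//B3LYP-D3(BJ)/def2-SVP in the gas phase. Its figure for the overall change is a reaction energy that comes to -45.3 kcal/mol in electronic energy between the separate, relaxed molecules of the two sides at B3LYP-D3(BJ)/6-31G(d)//B3LYP-D3(BJ)/def2-SVP in the gas phase. As a shift, with B3LYP-D3(BJ)/def2-SVP as the reference, B3LYP-D3(BJ)/6-31G(d)//B3LYP-D3(BJ)/def2-SVP gives a barrier, counted from the separated molecules, that is 1.2 kcal/mol lower, in electronic energy in the gas phase.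

The other swap brings a barrier that comes to 13.6 kcal/mol in electronic energy above the separated molecules at B3LYP-D3(BJ)/def2-TZVP//B3LYP-D3(BJ)/def2-SVP in the gas phase. Beside it stands a reaction energy that comes to -36.6 kcal/mol in electronic energy between the separate, relaxed molecules of the two sides at B3LYP-D3(BJ)/def2-TZVP//B3LYP-D3(BJ)/def2-SVP in the gas phase. Counted as a shift again, with B3LYP-D3(BJ)/def2-SVP as the reference, B3LYP-D3(BJ)/def2-TZVP//B3LYP-D3(BJ)/def2-SVP gives a barrier, counted from the separated molecules, that is 3.5 kcal/mol higher, in electronic energy in the gas phase.

Two levels built on other functionals remain. The first of them returns a barrier that comes to 13.4 kcal/mol in electronic energy above the separated molecules at M06-2X/6-31G(d)//B3LYP-D3(BJ)/def2-SVP in the gas phase. For the overall change it returns a reaction energy that comes to -51.6 kcal/mol in electronic energy between the separate, relaxed molecules of the two sides at M06-2X/6-31G(d)//B3LYP-D3(BJ)/def2-SVP in the gas phase. As a shift, with B3LYP-D3(BJ)/def2-SVP as the reference, M06-2X/6-31G(d)//B3LYP-D3(BJ)/def2-SVP gives a barrier, counted from the separated molecules, that is 3.3 kcal/mol higher, in electronic energy in the gas phase.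

The second of them returns a barrier that comes to 13.1 kcal/mol in electronic energy above the separated molecules at PBE0-D3(BJ)/def2-TZVP//B3LYP-D3(BJ)/def2-SVP in the gas phase. Its overall change comes with a reaction energy that comes to -44.7 kcal/mol in electronic energy between the separate, relaxed molecules of the two sides at PBE0-D3(BJ)/def2-TZVP//B3LYP-D3(BJ)/def2-SVP in the gas phase. Its shift closes the series: with B3LYP-D3(BJ)/def2-SVP as the reference, PBE0-D3(BJ)/def2-TZVP//B3LYP-D3(BJ)/def2-SVP gives a barrier, counted from the separated molecules, that is 3.0 kcal/mol higher, in electronic energy in the gas phase.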